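`CC(C)C[C:8](=[CH2:3])[CH2:2][O:5][S@:4](C)=O`

You have to make C3-S4 and break C2-O5 to get from left to right in `CC(C)C[C:8](=[CH2:3])[CH2:2][O:5][S@:4](C)=O>>CC(C)C[C:8]([CH2:3][S:4](C)(=O)=[O:5])=[CH2:2]`. The step drawn here, read from left to right, is a [2,3] rearrangement of an allyl sulfinate to an allyl sulfone. What is the starting molecule? It is a sulfinate ester: S4 carries a methyl group, a doubly bonded oxygen and O5, and it is drawn with a defined configuration. O5 is joined to C2, a methylene group on C8. What else does C8 carry? It carries an isobutyl group and, through a double bond, the methylene end C3. Which carbon takes the sulfur? C3 does, and in the product it is a methylene group between C8 and S4. S4 now carries two doubly bonded oxygens, O5 being one of them, and the drawing gives it no configuration. C2 is the new methylene end on C8. O5-S4 rises to a double bond, C8-C2 rises to a double bond, and C3-C8 drops to a single bond. At the saddle point the reacting atoms form a ring of five atoms. On geometries from B3LYP-D3(BJ)/def2-SVP throughout: electronic energies in the gas phase, with barriers from the reactant at its lowest located minimum. This step's barrier reads 37.9 kcal/mol at M06-2X/def2-TZVP and 36.3 kcal/mol at ωB97M-V/def2-TZVP, a move by -1.6 kcal/mol. The moves of 98 steps computed alike in its class have the median -1.5 kcal/mol; eight of ten of those steps lie between -1.9 kcal/mol and -1.1 kcal/mol: this step lies inside that span. For a next step computed alike, put the ωB97M-V/def2-TZVP barrier at the M06-2X/def2-TZVP barrier plus the class's median, allowance 0.4 kcal/mol: in the class itself that held for eight of ten or more of the steps. The bare distance between this step's two barriers is 1.6 kcal/mol; the sum with the median, 36.4 kcal/mol, is 0.1 kcal/mol off, within the allowance. This step is itself among the 98 steps counted.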